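`[Pd+:2]([c:5]1cnn(c(c1Oc1ccc(cc1)OC)=O)-c1ccc(cc1)CC)(<-[OH:3][B-:6](O)(O)[c:1]1sccc1)<-[P:4](C(C)C)(C(C)C)C(C)C`

We begin with what stays the same on both sides of the step: the pyridazinone ring holds Pd2 through C5, that ring keeps its ethylphenyl group on nitrogen and its methoxyphenoxy group on the carbon next to C5, and both P4 and O3 stay on the metal. Here is the step on our board: `[Pd+:2]([c:5]1cnn(c(c1Oc1ccc(cc1)OC)=O)-c1ccc(cc1)CC)(<-[OH:3][B-:6](O)(O)[c:1]1sccc1)<-[P:4](C(C)C)(C(C)C)C(C)C>>[Pd:2](<-[P:4](C(C)C)(C(C)C)C(C)C)([c:5]1cnn(-c2ccc(cc2)CC)c(=O)c1Oc1ccc(OC)cc1)(<-[OH:3][B:6](O)O)[c:1]1sccc1`. The step is an aryl transfer from boron to palladium (a transmetalation). At the outset B6 holds the thienyl ring through C1, the carbon next to sulfur, along with three oxygens, and one of those oxygens, O3, is the hydroxy link to Pd2. OrbMol v2 (a neural network potential) supplied the energies and geometries. Pd2 carries triisopropylphosphine through P4. The drawing leaves it out, but C1 bridges B6 and Pd2 from the start. Pd2-C1 forms and C1-B6 breaks. At the finish B6 holds just its three oxygens, and O3 still sits on Pd2.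

The forecaster, with only the drawing in hand, took Pd2 for a cationic centre holding an electron-rich ring carbon, a strongly donating phosphine and a hydroxy oxygen tied to an anionic boron. It reasoned that the tether through O3 already held C1 in a tight ring with Pd2, O3 and B6, leaning on the open site opposite P4. Thienyl, it judged, was an electron-rich group that transfers readily, and its carbon would donate well to an electrophilic metal, so the step needed little beyond sliding C1 from a loose contact into a true bond while boron relaxed towards neutral boric acid. It still expected a real barrier, though a low one, as the strong phosphine weakened the site across from it and the tight ring had to distort. It placed the saddle early to midway, with the forming bond already a little beyond a normal metal-carbon length and the breaking bond clearly stretched. Finally it judged the step clearly downhill, as the charge separation between metal and boron vanished in the gas phase, a full metal-carbon bond appeared, and boric acid stayed on as a weak oxygen ligand.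

Now we put the calculated path on the board beside that story. Values are gas-phase electronic energy, measured from the starting minimum, where nothing else is named. The path climbs over a 6.5 kcal/mol barrier in electronic energy. The path began from one initial conformer. The forecast of 8.0 kcal/mol for the barrier in electronic energy came out 1.5 kcal/mol too high. Adding thermal terms at the same points, we write down a free energy barrier of 4.6 kcal/mol at 298 K (low modes treated after Grimme). The potential imitates ωB97M-V with def2-TZVPD. We also draw a boundary around our picture. Only this step of the coupling was computed, starting from the bound boronate.

Next we sketch the atoms around the metal at the saddle point. At the top C1 stands opposite P4, and O3 opposite C5. We follow the two bonds of the transfer first. Pd2-C1 stands at 2.13 Å at the top, against 2.30 Å at the outset and 2.04 Å at the finish; the guess of 2.20 Å for the forming bond at the transition state lay 0.07 Å too long. C1-B6 runs from 1.66 Å at the outset to 1.98 Å at the top; for the breaking bond at the transition state the guess stood at 1.90 Å, 0.08 Å too short. The bystanders on the metal get their own lines. At the top Pd2-C5 comes to 1.97 Å; it is 1.98 Å at the outset and 1.97 Å at the finish. Pd2-P4 passes from 2.29 Å at the outset to 2.33 Å at the top and to 2.40 Å at the finish. Then we turn to the boron end of the drawing. B6-O3 passes from 1.54 Å through 1.47 Å at the top to 1.40 Å. The total of the angles between the oxygens at B6 is 331° at the outset, 344° at the top and 360° at the finish.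

Last comes the energy ledger. The end lies 5.1 kcal/mol below the start in electronic energy. We also note a return barrier of 11.6 kcal/mol in electronic energy. In free energy at 298 K the end lies at -7.0 kcal/mol against the start. On end minus start in electronic energy the forecaster offered -18.0 kcal/mol, which is 12.9 kcal/mol too low.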